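Here is the structure I want to walk through with you: `O=C(NN[C:6](=O)[C@@H:7]1[CH2:3][CH2:4][CH2:8][NH:2][CH2:5]1)[C@@H]1CC[C@@H]2CN1C(=O)N2OS(=O)(=O)O`. Start at the far end, at the sulfate group, which hangs through an oxygen on a ring nitrogen of the bridged bicycle. A urea carbonyl ties that nitrogen to its partner nitrogen, and the ring carbon beside the partner carries an amide carbonyl. From there a hydrazide link, nitrogen bonded to nitrogen, runs on to the carbonyl C6. C6 sits on C7, and with C7 we reach the piperidine, whose ring runs C7-C5-N2-C8-C4-C3 and closes back on C7. The step is a piperidine ring passing out of its chair. C6 and its long chain form the one substituent on the ring carbons, and H2 is the atom to watch on N2. A neural network potential named OrbMol v2 gave both energies and geometries. The drawing leaves several things open. Which chair does the ring start from, and where do C6 and H2 point in it? What shape does the ring reach? What happens at N2 along the way, and how deep is the ring's pucker at each point? What does the trip cost in energy? The chair is the one in which C6 on C7 is equatorial and H2 on N2 is axial. The two minima are a chair and a twist-boat. The inverted chair lies beyond this step and was not computed. Now follow the ring through the step. At the transition state the total pucker of the ring comes to 0.59 Å; it is 0.54 Å in the chair and 0.80 Å in the twist-boat. At the saddle point the total of the bond angles around N2 comes to 351°; it is about 335° in the chair and about 335° in the twist-boat. The measure is gas-phase electronic energy, from the starting minimum. The path climbs to a saddle point 11.9 kcal/mol above the start. The barrier belongs to a single initial conformer. The second minimum sits 5.8 kcal/mol above the first, leaving 6.1 kcal/mol for the reverse step. The potential was trained to match ωB97M-V with def2-TZVPD.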